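Which bonds have to be made and broken in `C[N:4]([C:3](CC#N)=[O:2])[SiH:6](C)C>>C/[N:4]=[C:3](\CC#N)[O:2][SiH:6](C)C`? Si6-O2 has to form, and Si6-N4 has to break. The step drawn here, read from left to right, is a 1,3-shift of a silyl group from nitrogen to oxygen.

Now read the left side atom by atom. What is this molecule? It is an amide with a silyl group on its nitrogen. N4 carries three groups: a methyl group, the carbonyl carbon C3 and the silicon Si6. C3 is joined to the carbonyl oxygen O2 by a double bond, and it also carries a cyanomethyl group, a methylene carbon that bears a cyano group. Si6 carries one hydrogen and two methyl groups, and its fourth bond goes to N4.

And the right side? It is a silyl imidate. Si6 is now bonded to O2, and it still has its hydrogen and its two methyl groups. O2 has two neighbours, C3 and Si6. N4 also has two neighbours, its methyl group and C3.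

What happens between the atoms of the amide unit? N4-C3 rises to a double bond, and C3-O2 drops to a single bond. Count the changes, then: one bond forms, one bond breaks, and two further bonds change their order.

Between which atoms does the silyl group move? Look at N4 and O2. Each is bonded to C3 on both sides of the arrow, so the silicon passes from one neighbour of C3 to the other.

What stays untouched? The methyl group stays on N4, the cyanomethyl group stays on C3, and the hydrogen and the two methyl groups stay on Si6. The cyano group is drawn the same on both sides. You will also find no formal charge drawn on any atom, left or right.

You now have the whole step in front of you. A path has been followed from its saddle point down to both ends. How high does that path climb, and how far have Si6-O2 and Si6-N4 come at the saddle point?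

Energies are electronic, at B3LYP-D3(BJ)/def2-SVP in the gas phase, counted from the minimum at the reactant end of the path; how far a bond has come means the share made of its change in Wiberg bond order between the path's two ends. 17.8 kcal/mol up to the saddle point, +4.6 kcal/mol from end to end of the path. The saddle point in numbers: Si6-O2 2.00 Å (bond order 0.40) and Si6-N4 2.04 Å (bond order 0.44). At the saddle point the two forming and breaking bonds have come 49% of their way on the mean; its class, 46 steps computed alike, has a median of 51%, with eight of ten from 48% to 55%: this step lies at the lower edge of that span. Cut in two at their median reaction energy, +9.2 kcal/mol, these steps part so: the less uphill half has its saddle points at a median of 49%, the other half at 53%: in this class the bonds have come less far at the saddle points of the less uphill steps; this step is of the less uphill half. Beside two other classes computed alike, from the most downhill on, each with its median reaction energy and the median of how far the bonds have come at its saddle points: an allylboration of an aldehyde, 67 steps: -36.4 kcal/mol, 38%; a rearrangement of an isocyanide to a nitrile, 195 steps: -19.3 kcal/mol, 61%; this step's class, 46 steps: +9.2 kcal/mol, 51%.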